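The ring I look at here has six atoms, the reacting atoms at the saddle point of this reaction: `N=[C:5]=[N:8][CH:1]=[CH2:7].C=[CH:2]O>>[H]/N=[C:5](/[N:8]=[CH:1]\[CH3:7])[C:2](=C)O`. Walk round it and you pass C2, C5, N8, C1, C7 and H2, and then you are back at C2.

On the left stand two molecules. In one, C1 and C7 make up a vinyl group on N8, and N8 is double-bonded to C5, which is double-bonded in turn to a second nitrogen bearing one hydrogen. In the other, C2 carries a hydroxyl group, a methylene end and H2.

Read across to the right side and the changes are plain. Two bonds form, C5-C2 and C7-H2, and one breaks, C2-H2. H2 leaves C2 and ends up on C7. C5-N8 drops to a single bond, C1-N8 rises to a double bond and C7-C1 drops to a single bond. The product is one open chain, with the hydroxyl group still on C2.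

A barrier always comes with a level attached. The saddle point and the minima on both sides were optimised at B3LYP-D3(BJ)/def2-SVP, and every other level here is a single point on those structures. So my questions are simple. What does the dispersion term do to the barrier? What does each change of level do to it? How high is it at each level?

What follows is electronic energy at B3LYP-D3(BJ)/def2-SVP in the gas phase wherever nothing else is named, with each barrier counted from the separated molecules.

Take the dispersion term on its own. At B3LYP-D3(BJ)/def2-SVP, in electronic energy, the D3(BJ) dispersion term lowers the barrier, counted from the separated molecules, by 7.0 kcal/mol. The next move swaps functional and basis set at once. In electronic energy in the gas phase, the change from B3LYP-D3(BJ)/def2-SVP to M06-2X/def2-TZVP//B3LYP-D3(BJ)/def2-SVP raises the barrier, counted from the separated molecules, by 7.5 kcal/mol. One more swap of that kind remains. In electronic energy in the gas phase, the change from B3LYP-D3(BJ)/def2-SVP to ωB97M-V/def2-TZVP//B3LYP-D3(BJ)/def2-SVP raises the barrier, counted from the separated molecules, by 6.9 kcal/mol.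

With the shifts in hand, I can turn to the barriers themselves. The starting figure is a barrier of 38.1 kcal/mol in electronic energy above the separated molecules at B3LYP-D3(BJ)/def2-SVP in the gas phase. With the dispersion term left out, the calculation has a barrier of 45.1 kcal/mol in electronic energy above the separated molecules at B3LYP/def2-SVP//B3LYP-D3(BJ)/def2-SVP in the gas phase. The next figure is a barrier of 45.5 kcal/mol in electronic energy above the separated molecules at M06-2X/def2-TZVP//B3LYP-D3(BJ)/def2-SVP in the gas phase. The final figure is a barrier of 44.9 kcal/mol in electronic energy above the separated molecules at ωB97M-V/def2-TZVP//B3LYP-D3(BJ)/def2-SVP in the gas phase.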